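The forecaster's first thought concerned the two ends of the diazo unit in `C[Si](C)(C)[CH:5]=[N+:3]=[N-:1].FC(F)[C:6]#[CH:9]>>C[Si](C)(C)[C@@H:5]1[N:3]=[N:1][CH:9]=[C:6]1C(F)F`. As drawn, from left to right, this step is a 1,3-dipolar cycloaddition of a diazo compound to an alkyne. Partner A is `C[Si](C)(C)[CH:5]=[N+:3]=[N-:1]`, which bears N1, N3 and C5, and partner B is `[CH:9]#[C:6]C(F)F`, which bears C6 and C9. In partner A, C5 carries a hydrogen and the trimethylsilyl group, N3 bears the formal positive charge and N1 the formal negative charge. In partner B, C6 carries the difluoromethyl group and C9 a hydrogen. The drawing has C5-C6 and N1-C9 as new bonds, and they close a five-membered ring of C5, N3, N1, C9 and C6. In the product, N3 stays bonded to C5 and to N1, and N1 is joined to C9. On the way C5-N3 drops to a single bond, the triple bond C6-C9 becomes a double bond, and the silyl-bearing C5 ends up as the saturated ring carbon.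

The forecaster reasoned that the trimethylsilyl group should keep C5 nucleophilic. It reasoned that the difluoromethyl group should make the alkyne a better electrophilic partner than a plain alkyne. Such a pairing should bring the barrier below that of the unsubstituted pair. The forecaster argued that C5-C6 would join the two substituted termini, and it expected this to offset part of that gain. The forecaster inferred the barrier from this balance. The same argument would leave C5-C6 the longer of the two forming distances at the saddle point. N1 was expected to attack the unsubstituted end C9, and that bond should run ahead. The forecaster reasoned that the step would be strongly exothermic, and it concluded that the saddle point should lie early. Both forming bonds should then still be long.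

In the calculation the saddle point of this step has a single imaginary frequency of 435i cm-1. Along the path the bonds change in one stage. The optimised structure there has a C5-C6 distance of 2.24 Å at the transition state, and the forecast of 2.38 Å for C5-C6 was 0.14 Å too long, which counts as a hit. The nitrogen-carbon contact shows an N1-C9 distance of 2.29 Å. The forecast of 2.22 Å for N1-C9 was 0.07 Å too short, which counts as a hit. The closed ring at the end of the path has a C5-C6 distance of 1.47 Å at the product end of the path and an N1-C9 distance of 1.40 Å.

Bond orders come next. By bond order is meant the Wiberg bond order in the IAO basis, by charge the IAO charge, at B3LYP-D3(BJ)/def2-SVP. The bond order of C5-C6 at the transition state, 0.31, and that of N1-C9, 0.28, are about the same. The bonds already present in the partners stand at a C5-N3 bond order of 1.35 at the transition state, a C6-C9 bond order of 2.53 and an N3-N1 bond order of 2.27. C5-C6 stands at 28% of its change in bond order, and N1-C9 stands at 22% of its change in bond order. By this measure, the forecast that N1-C9 would run ahead does not hold. The two forming bonds have made 25% of their change in bond order on average, with a synchronicity of 0.88 at the transition state. The blind forecast that the transition state would be early holds: this is an early transition state.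

What remains is the energy of the step. The level is ωB97M-V/def2-TZVP//B3LYP-D3(BJ)/def2-SVP in the gas phase, the energies are given in electronic energy and a barrier is counted from the separated molecules, unless something else is named. Between the two sides the calculation places a reaction energy of -61.7 kcal/mol at ωB97M-V/def2-TZVP//B3LYP-D3(BJ)/def2-SVP in the gas phase, in electronic energy, between the separate, relaxed molecules of the two sides. The cost of reaching the saddle point can be split between the partners. The electronic distortion energy of partner B at B3LYP-D3(BJ)/def2-SVP in the gas phase, 11.0 kcal/mol, is smaller than that of partner A, 17.0 kcal/mol. The 17.0 kcal/mol of electronic energy to distort partner A, the 11.0 kcal/mol of electronic energy to distort partner B and the electronic interaction energy of -22.7 kcal/mol between them add up to the barrier of 5.3 kcal/mol in electronic energy above the separated molecules at B3LYP-D3(BJ)/def2-SVP in the gas phase. The height of the saddle point then comes out as an 11.8 kcal/mol barrier at ωB97M-V/def2-TZVP//B3LYP-D3(BJ)/def2-SVP in the gas phase, in electronic energy, above the separated molecules. The blind forecast of 13.0 kcal/mol for the barrier in electronic energy above the separated molecules at ωB97M-V/def2-TZVP//B3LYP-D3(BJ)/def2-SVP in the gas phase was 1.2 kcal/mol too high, which counts as a hit.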